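Notes to self on `O=[c:1]1[o:4][n:9][c:6](-[c:5]2cccc(-c3ccccn3)c2)[o:8]1>>O=[C:1]=[O:4].c1ccc(-c2ccc[c:5]([N:9]=[C:6]=[O:8])c2)nc1`.

The forecaster thought of N9-O4 as the weak bond of the ring. The ring has five members: C1, O4, N9, C6 and O8. C1 is bonded to O4 and O8 and carries a third oxygen as a carbonyl. N9 sits between O4 and C6, and C6 holds the aryl ring through C5. On that aryl ring the pyridyl group stands meta to C5. Going from left to right, C5-N9 forms, and C5-C6, N9-O4 and C1-O8 break. The step drawn here, read from left to right, is a loss of carbon dioxide from a dioxazolone to an isocyanate (the Lossen type).

The forecaster pictured C5 moving from C6 to N9 as the carbon dioxide leaves. It expected the aryl ring to bridge C6 and N9 through its pi system. The forecaster reasoned that this shift would need an electron-deficient nitrogen beforehand. N9-O4 should then be well on the way to breaking at the saddle point. C5-N9 should still be long there, since C5 would bridge only loosely. The forecaster reasoned that the exothermic step should pull the saddle point toward the reactants. It concluded that a largely broken weak bond and a partly formed new bond should place the transition state in the central region. The forecaster argued that the meta pyridyl group should slightly weaken the donor ability of the migrating ring and push the barrier up. It assumed that the ring would need sustained heating to decompose, and it inferred its barrier from that.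

Now for the lengths, beginning with the intact ring. The reactant has N9-O4 at 1.41 Å at the reactant end of the path, along with C1-O8 at 1.38 Å and C5-C6 at 1.46 Å. The saddle point then has N9-O4 at 1.94 Å at the transition state. The forecast of 1.95 Å for N9-O4 was 0.01 Å too long, which counts as a hit. The new bond in the same structure stands at C5-N9 at 2.14 Å. The forecast of 2.05 Å for C5-N9 was 0.09 Å too short, which counts as a hit. The isocyanate carries C5-N9 at 1.39 Å at the product end of the path. The other two breaking bonds sit at C1-O8 at 2.08 Å at the transition state and C5-C6 at 1.53 Å.

Next comes the electronic side of the same geometry. By bond order is meant the Wiberg bond order in the IAO basis, by charge the IAO charge, at B3LYP-D3(BJ)/def2-SVP. The saddle point has C5-N9 with a bond order of 0.18 at the transition state, C5-C6 with a bond order of 0.85 and N9-O4 with a bond order of 0.34, and it also has C1-O8 with a bond order of 0.23. The same structure also has C6-O8 with a bond order of 1.48 and O4-C1 with a bond order of 1.66. C5-N9 has made 16% of its change in bond order, and C5-C6 has made 21% of its change in bond order. N9-O4 has made 66% of its change in bond order, and C1-O8 has made 77% of its change in bond order. On average the four forming and breaking bonds stand at 45% of their change in bond order. Its place on the path: the blind forecast that the transition state would be central holds: the transition state is central.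

How high is the climb? The level is ωB97M-V/def2-TZVP//B3LYP-D3(BJ)/def2-SVP in the gas phase, the energies are given in electronic energy and a barrier is counted from the minimum at the reactant end of the path, unless something else is named. The whole step comes to a -40.2 kcal/mol reaction energy in electronic energy between the minima at the two ends of the path at ωB97M-V/def2-TZVP//B3LYP-D3(BJ)/def2-SVP in the gas phase. Reaching the saddle point costs a 45.2 kcal/mol barrier in electronic energy above the minimum at the reactant end of the path at ωB97M-V/def2-TZVP//B3LYP-D3(BJ)/def2-SVP in the gas phase. The blind forecast of 33.0 kcal/mol for the barrier in electronic energy above the minimum at the reactant end of the path at ωB97M-V/def2-TZVP//B3LYP-D3(BJ)/def2-SVP in the gas phase was 12.2 kcal/mol too low.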